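On seeing the two structures, the forecaster thought of a four-membered ring closing from two double bonds. Partner A is `N[C:6](=[O:8])O`, which bears C6 and O8, and partner B is `[H]/[N:4]=[N:5]/N`, which bears N4 and N5. As drawn, the reaction is `N[C:6](O)=[O:8].[H]/[N:4]=[N:5]/N>>N[N:5]1[O:8][C:6](N)(O)[NH:4]1`: the carbonyl group of the one molecule meets the nitrogen-nitrogen double bond of the other, two bonds form, and the ring of the product `NN1NC(N)(O)O1` holds one carbon, two nitrogens and one oxygen.

The forecaster reasoned that a symmetric union of two such double bonds in one step would be electronically disfavoured, and it reasoned that the barrier should therefore be high. The forecaster argued that the terminal amino group of the diazene would push lone-pair density onto the far nitrogen, so that this nitrogen should act as the nucleophile. The carbonyl carbon was expected to be the electrophilic site, although the forecaster thought its amino and hydroxyl neighbours would temper it. On the distances, the forecaster concluded that the carbon-nitrogen contact should be close to a forming single bond while the oxygen-nitrogen contact should remain the longer of the two. The forecaster assumed that the donor groups on both molecules would ease the polarised distortion, and it reasoned that this should keep the barrier below what an unsubstituted pair would need. Finally, the forecaster judged that a small ring with a weak nitrogen-oxygen single bond, made from two stable closed-shell molecules, would lie well above its starting materials, so that the transition state should come late.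

Geometry is the natural place to begin with the calculation. In the optimised saddle point the reacting atoms form a ring of four atoms, and it shows C6-N4 measuring 1.50 Å at the transition state. For this carbon-nitrogen distance, the forecast of 1.70 Å for C6-N4 came out 0.20 Å too long. The product end of the path provides the reference, with C6-N4 measuring 1.48 Å at the product end of the path. The other new contact is found with O8-N5 measuring 1.95 Å at the transition state, to be set beside O8-N5 measuring 1.53 Å at the product end of the path. The blind forecast of 1.95 Å for O8-N5 at the transition state came out exactly right, which counts as a hit.

How far has each bond come in electronic terms? A word on definitions is needed here: the bond orders are of Wiberg's kind, in the IAO basis and the charges are IAO charges, at B3LYP-D3(BJ)/def2-SVP. By that count, C6-N4 has covered 94% of the way to its product bond order at the transition state, and O8-N5 has covered 53% of the way to its product bond order. The two former double bonds are described by a bond order of 1.08 for C6-O8 and a bond order of 1.03 for N5-N4. Averaged over the new bonds, the two forming bonds have made 73% of their change in bond order on average. Regarding the position of the saddle point along the path, the blind forecast that the transition state would be late holds: the saddle point is late.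

There remains the height of the saddle point, and a convention has to be fixed for it: energies are given in electronic energy at ωB97M-V/def2-TZVP//B3LYP-D3(BJ)/def2-SVP in the gas phase, unless something else is named, and a barrier is counted from the separated molecules. A decomposition is available at the level of the geometry: the 61.4 kcal/mol of electronic energy to distort partner A, the 20.5 kcal/mol of electronic energy to distort partner B and the electronic interaction energy of -22.0 kcal/mol between them add up to the barrier of 59.9 kcal/mol in electronic energy above the separated molecules at B3LYP-D3(BJ)/def2-SVP in the gas phase. Between the two molecules, the electronic distortion energy of partner B at B3LYP-D3(BJ)/def2-SVP in the gas phase, 20.5 kcal/mol, is smaller than that of partner A, 61.4 kcal/mol. The single-point energy on the same geometry yields a barrier in electronic energy above the separated molecules at ωB97M-V/def2-TZVP//B3LYP-D3(BJ)/def2-SVP in the gas phase that comes to 62.5 kcal/mol. Against that figure, the blind forecast of 42.0 kcal/mol for the barrier in electronic energy above the separated molecules at ωB97M-V/def2-TZVP//B3LYP-D3(BJ)/def2-SVP in the gas phase came out 20.5 kcal/mol too low.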